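Notes to self on the rearrangement `O=[C:8](O/[CH:6]=[CH:7]/O)[NH2:1]>>O=[C:8]1O[C@H:6]1[C@H:7](O)[NH2:1]`.

Start with what the drawing shows. The reactant `[NH2:1][C:8](=O)O/[CH:6]=[CH:7]/O` has a carbonyl carbon, C8, that carries the amino nitrogen N1, the carbonyl oxygen and an ester oxygen. That ester oxygen is bonded to C6, one end of a carbon-carbon double bond. The other end, C7, carries a hydroxyl group. In the product `[NH2:1][C@@H:7](O)[C@@H:6]1O[C:8]1=O` the atoms C8, C6 and the ester oxygen make up a three-membered ring with the carbonyl oxygen still on C8, and C7 sits outside that ring with both the hydroxyl and the amino group on it.

Bookkeeping of the bonds. C8-C6 forms, and this closes the small ring. N1-C7 forms. C8-N1 breaks, so the amino group moves from the carbonyl carbon to the hydroxyl-bearing carbon. C6-C7 drops to a single bond. At the transition state the reacting atoms C8, C6, C7 and N1 form a ring of four atoms.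

What would one say from the structures alone? The forecaster reasoned that the electrons of the double bond drive the step. It reasoned that the hydroxyl on C7 makes C6 the nucleophilic end and that C8 is the electrophile, so C6 should swing onto C8 at the start. The forecaster pictured positive character building on C7 and negative charge on the carbonyl oxygen. It thought the amino group would then leave C8 and add to C7 in a second, separate phase of the same path, so the path should run in two stages. The barrier was expected to be very high, since the forecaster judged a weak nucleophile in a tight four-centre geometry, the loss of nitrogen from a carbonyl carbon and the small lactone ring to be costly. The forecaster assumed a product lying well above the reactant, so the transition state should be late.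

Now along the path. Conventions for everything below: unless something else is named, an energy here is an electronic energy at B3LYP-D3(BJ)/def2-SVP in the gas phase, and a barrier is counted from the minimum at the reactant end of the path; and by bond order is meant the Wiberg bond order in the IAO basis.

A point in the opening part of the stretch, to see where the three bonds stand and what has been paid: 25% into the stretch of the path in which the bonds change, the electronic energy at B3LYP-D3(BJ)/def2-SVP in the gas phase stands at 47.5 kcal/mol above the minimum at the reactant end of the path; C8-C6 is 2.02 Å long (bond order 0.09), N1-C7 is 2.41 Å long (0.04), C8-N1 is 1.45 Å long (0.99).

Next thing to look at is the far side of the top, with attention on the two bonds to nitrogen. 76% into that stretch the energy stands at 60.7 kcal/mol; C8-C6 is 1.50 Å long (bond order 0.86), N1-C7 is 1.58 Å long (0.87), C8-N1 is 1.76 Å long (0.47).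

Where is the top itself? The transition state lies at 54% of the stretch of the path in which the bonds change. On its position: the blind forecast that the transition state would be late does not hold: judged by how far the bond changes have come, the transition state is central.

How do the carbon-carbon bond and the breaking bond to nitrogen relate? C8-C6 reaches half of its change at 46% of the stretch of the path in which the bonds change, and C8-N1 reaches half of its change at 69% of that stretch. As for the sequence, the blind forecast that C8-C6 would change before C8-N1 along the path holds: along the path C8-N1 lags behind C8-C6. The forecast that the path would run in two stages does not hold: the path has a single stage.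

Finally the height of the climb. The path's own top corresponds to a barrier of 76.6 kcal/mol in electronic energy above the minimum at the reactant end of the path at B3LYP-D3(BJ)/def2-SVP in the gas phase. A single-point check on the same geometries gives a barrier of 75.4 kcal/mol in electronic energy above the minimum at the reactant end of the path at ωB97M-V/def2-TZVP//B3LYP-D3(BJ)/def2-SVP in the gas phase. Regarding the height, the blind forecast of 55.0 kcal/mol for the barrier in electronic energy above the minimum at the reactant end of the path at B3LYP-D3(BJ)/def2-SVP in the gas phase was 21.6 kcal/mol too low.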